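`CC(C)(C)C[NH2:6].C[CH2:9][CH:7]=O`

H6-C9 and N6-C7 have to form and N6-H6 and C9-C7 have to break in `CC(C)(C)C[NH2:6].C[CH2:9][CH:7]=O>>CC(C)(C)C[NH:6][CH:7]=O.C[CH3:9]`. A carbon-hydrogen bond forms, a carbon-nitrogen bond forms, a carbon-carbon bond breaks and a hydrogen-nitrogen bond breaks: this step and the other members of its class, steps that start from two molecules, taken from a public data set and computed anew, share this pattern of bonds. Of a structure only the changing bonds, and which of them have an atom in common, decide on membership; 10 non-hydrogen atoms is the largest member's size. Both reactants are neutral open chains, and no atom in the drawing carries a formal charge. The amine `CC(C)(C)C[NH2:6]` is neopentylamine, a primary amine: N6 bears two hydrogens, H6 among them, and a methylene carbon, and that methylene carbon is joined to a quaternary carbon with three methyl groups. The aldehyde `C[CH2:9][CH:7]=O` is propanal. Its carbonyl carbon C7 carries a double bond to oxygen, one hydrogen and C9, and C9 is a methylene carbon with two hydrogens of its own and a methyl group. Each of the four named atoms stands in two of the changing bonds. At the saddle point the reacting atoms N6, H6, C9 and C7 form a ring of four atoms, with H6 between N6 and C9 and with C7 between C9 and N6. The amide `CC(C)(C)C[NH:6][CH:7]=O` holds N6-C7 as its new bond: N6 now bears one hydrogen, the neopentyl group and C7, and C7 is a formyl carbon. The other product, `C[CH3:9]`, is ethane, in which C9 now bears the former H6 as its third hydrogen. Geometries from B3LYP-D3(BJ)/def2-SVP; on them electronic energies in the gas phase, barriers from the separated molecules. At B3LYP/def2-SVP this step's barrier is 64.4 kcal/mol, at B3LYP-D3(BJ)/def2-SVP 58.3 kcal/mol: a move by -6.1 kcal/mol. Its class, 90 steps computed alike, has a median of -6.2 kcal/mol for that change, with eight of ten from -7.7 kcal/mol to -4.5 kcal/mol: this step lies inside that span. The rule to carry over to a next step of this class computed alike: barrier at B3LYP/def2-SVP plus the class's median gives the barrier at B3LYP-D3(BJ)/def2-SVP, within 1.7 kcal/mol for eight of ten or more of the steps counted. If nothing is added, this step's barrier at B3LYP/def2-SVP is 6.1 kcal/mol off the one at B3LYP-D3(BJ)/def2-SVP; the sum with the median, 58.2 kcal/mol, is 0.1 kcal/mol off, within the allowance. This step is one of the 90 steps counted.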